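For the reaction `N1(C[CH:5]=[CH2:7])/C(=N\N=C2/C(Nc3c2cc(cc3)[N+](=O)[O-])=O)SCC1=O.[C:9](c1ccc(F)cc1)#[N+:1][O-:4]>>c1cc(cc2/C(C(Nc21)=O)=N/N=C1/SCC(=O)N1C[C@@H:5]1[O:4][N:1]=[C:9](c2ccc(F)cc2)[CH2:7]1)[N+]([O-])=O`, what are the barrier and the lengths of the forming bonds at the transition state?

The left side holds the substrate `N1C(=O)/C(=N\N=C2\SCC(N2C[CH:5]=[CH2:7])=O)c2cc(ccc21)[N+](=O)[O-]` and the fluorophenyl nitrile oxide `c1c(F)ccc([C:9]#[N+:1][O-:4])c1`, and the right side holds the product `[O:4]1[N:1]=[C:9]([CH2:7][C@@H:5]1CN1C(=O)CS/C1=N/N=C1\C(=O)Nc2ccc([N+](=O)[O-])cc12)c1ccc(F)cc1`. In the substrate the ring nitrogen of the sulfur-containing ring carries a methylene group, and that group bears the alkene, with C5 as its inner carbon and C7 as its terminal carbon. In the nitrile oxide C9 bears the fluorophenyl ring and is bonded to N1, and N1 is bonded to O4. C7-C9 forms and C5-O4 forms, the C7-C5 double bond becomes a single bond, and the C9-N1 triple bond becomes a double bond. The product has a new five-membered ring in which one oxygen stands next to one nitrogen.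

This is a cycloaddition of a nitrile oxide to a terminal alkene.

The forecaster had the structures, the bonds that change, the method and what was asked, but no number. The forecaster judged that the methylene spacer would leave the alkene essentially unactivated. It thought the para fluorine would matter little to the dipole. The barrier should therefore resemble that of a simple aryl nitrile oxide adding to a monosubstituted alkene. It reasoned that bending the linear dipole would make up much of the cost. The forecaster argued that the large polar substrate would hold the nitrile oxide through dipolar contacts. It reasoned that some of this binding would be lost at the transition state and would raise the barrier. The forecaster reasoned that C7-C9 would be the shorter forming bond since C7 would be accessible and C9 would carry the main frontier orbital interaction with the alkene terminus. It expected C5-O4 to be the longer one at the substituted carbon C5.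

OrbMol v2 (a neural network potential) supplied energies and geometries. The potential approximates ωB97M-V/def2-TZVPD. Energies and geometries both include a correction from a small network trained on similar steps at the potential's target DFT level. Gas-phase electronic energy is meant, counted from the partners' complex.

The step has a barrier that comes to 21.3 kcal/mol. The blind forecast of 16.0 kcal/mol for the barrier lies 5.3 kcal/mol under the calculated value. The step as a whole comes with an energy change of -42.7 kcal/mol from one end of the path to the other. The product ring has a C7-C9 length of 1.51 Å at the end of the path and a C5-O4 distance of 1.44 Å at the product end. The barrier starts from a single arrangement and conformer of the partners, and a lower one may exist.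

Now the saddle point itself. Wiberg bond orders and charges were computed with GFN2-xTB. The new bonds show a bond order of 0.28 for C7-C9 in the transition structure and a bond order of 0.19 for C5-O4. The bonds within the partners come with a bond order of 1.67 for C7-C5, a bond order of 2.06 for C9-N1 and a bond order of 1.36 for N1-O4. Between the two partners, the substrate has given up electron density at the saddle point, and the fluorophenyl nitrile oxide has taken up electron density at the transition state.

The lengths asked for come next. The structure at the saddle point has a C7-C9 length of 2.12 Å at the saddle point. The forecast of 2.24 Å for C7-C9 is 0.12 Å longer than the calculated value. For the carbon-oxygen bond, the same structure has C5-O4 at 2.30 Å in the transition structure. The guess of 2.38 Å for C5-O4 is 0.08 Å longer than the calculated value.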